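What sits on the reacting atoms? In `C[C:5]#[C:7]C` the two carbons of the triple bond, C5 and C7, each carry one methyl group. In `Fc1c(F)c(F)c([S:3][OH:1])c(F)c1F` the sulfur S3 carries a benzene ring with five fluorine atoms, and its other neighbour is O1, which holds H1. What has to change between these two molecules? The whole step is drawn as `C[C:5]#[C:7]C.Fc1c(F)c(F)c([S:3][OH:1])c(F)c1F>>C/[CH:5]=[C:7](\C)[S@:3](c1c(F)c(F)c(F)c(F)c1F)=[O:1]`. Two bonds form, C5-H1 and C7-S3, and O1-H1 breaks, while C5-C7 is drawn triple on the left and double on the right, and S3-O1 goes from single to double. As drawn, from left to right, this step is a syn addition of a sulfenic acid to an alkyne over five centres, giving the vinyl sulfoxide.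

Before trusting any barrier, a sceptic asks where its structures came from. The saddle point and the minima on both sides were optimised at B3LYP-D3(BJ)/def2-SVP, and each other level is a single point on those geometries. So what height belongs to this saddle point at each level, and how far apart do those values stand? Unless something else is named, barriers are counted from the separated molecules and given in electronic energy, in the gas phase, at B3LYP-D3(BJ)/def2-SVP. At the geometry's own level, the step faces a 12.9 kcal/mol barrier in electronic energy above the separated molecules at B3LYP-D3(BJ)/def2-SVP in the gas phase.

Which value comes from the level whose name differs in its basis set and its dispersion term? The calculation assigns the step a 19.8 kcal/mol barrier in electronic energy above the separated molecules at B3LYP/6-31G(d)//B3LYP-D3(BJ)/def2-SVP in the gas phase. And what of the level built on a different functional? There the step faces an 11.9 kcal/mol barrier in electronic energy above the separated molecules at PBE0-D3(BJ)/def2-TZVP//B3LYP-D3(BJ)/def2-SVP in the gas phase.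

What about the two ends of the reaction? The geometry's own level yields a reaction energy of -19.3 kcal/mol in electronic energy between the separate, relaxed molecules of the two sides at B3LYP-D3(BJ)/def2-SVP in the gas phase. The next level in the same order yields a reaction energy of -16.1 kcal/mol in electronic energy between the separate, relaxed molecules of the two sides at B3LYP/6-31G(d)//B3LYP-D3(BJ)/def2-SVP in the gas phase. The remaining one yields a reaction energy of -29.3 kcal/mol in electronic energy between the separate, relaxed molecules of the two sides at PBE0-D3(BJ)/def2-TZVP//B3LYP-D3(BJ)/def2-SVP in the gas phase.

How large is each shift in the barrier against the geometry's own level? In electronic energy in the gas phase, the change from B3LYP-D3(BJ)/def2-SVP to B3LYP/6-31G(d)//B3LYP-D3(BJ)/def2-SVP raises the barrier, counted from the separated molecules, by 6.9 kcal/mol. For the remaining level, in electronic energy in the gas phase, the change from B3LYP-D3(BJ)/def2-SVP to PBE0-D3(BJ)/def2-TZVP//B3LYP-D3(BJ)/def2-SVP moves the barrier, counted from the separated molecules, by 1.0 kcal/mol: the two values count as about the same. Outside that comparison, ωB97M-V/def2-TZVP, which benchmarks usually find more accurate, gives this step a barrier of 19.2 kcal/mol and a reaction energy of -23.7 kcal/mol on the same geometries.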